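`CC[N+:1](=[CH2:8])[O-:3].NC(=O)[CH:9]=[CH2:5]>>CC[N:1]1[CH2:8][CH2:5][C@@H:9](C(N)=O)[O:3]1`

`COC(=O)C[N+:1](=[CH2:8])[O-:3].NC(=O)[CH:9]=[CH2:5]>>COC(=O)C[N:1]1[CH2:8][CH2:5][C@H:9](C(N)=O)[O:3]1`

The pair shown is made of two reactions of a single class: each time, from left to right as drawn, a 1,3-dipolar cycloaddition of a nitrone to an alkene.

One thing differs: the ethyl member has an ethyl group on N1, and the (methoxycarbonyl)methyl member has a (methoxycarbonyl)methyl group on that same atom. Left-hand side of each reaction: two separate molecules. One is the nitrone, with N1 positive, double-bonded to the methylene carbon C8 and single-bonded to the negative O3. The other is the alkene, the same molecule in both members, with its double bond between the methylene end C5 and C9, and a carbamoyl group on C9. Right-hand side of each: one neutral molecule, a five-membered ring running N1, C8, C5, C9, O3 and back to N1. New on the right, for both members: C8-C5 and O3-C9. Gone: two double bonds. C8-N1 drops to a single bond, and C5-C9 drops to a single bond. The formal charges on N1 and O3 are gone as well. Position of the changed group, on each side: it is attached directly to N1, an atom whose bonds change. In the (methoxycarbonyl)methyl member, a methylene carbon sits next to N1, and the ester group is further off, attached to that carbon.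

Reactants and products keep the structures optimised at B3LYP-D3(BJ)/def2-SVP, at whichever level their energy is computed; a difference of 1.0 kcal/mol or less is too close to call; above that, the lower reaction energy is the more negative or less positive one; one definition serves both members: right-hand side less left-hand side, taken between the separate, relaxed molecules of the two sides; what is compared throughout is the electronic reaction energy in the gas phase.

Taken at M06-2X/def2-TZVP, the reaction energy is -36.2 kcal/mol in the ethyl member's case and -40.5 kcal/mol in the (methoxycarbonyl)methyl member's, so that the (methoxycarbonyl)methyl member lies 4.3 kcal/mol lower.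

The ethyl member's reaction energy at ωB97M-V/def2-TZVP amounts to -37.3 kcal/mol, the (methoxycarbonyl)methyl member's to -41.2 kcal/mol: a difference of 3.9 kcal/mol, and the (methoxycarbonyl)methyl member lies lower.

The difference, the (methoxycarbonyl)methyl member's reaction energy less the ethyl member's, is what a formal exchange would cost or give: the (methoxycarbonyl)methyl member's reaction forwards together with the ethyl member's backwards.

The shifts from M06-2X/def2-TZVP to ωB97M-V/def2-TZVP are -1.1 kcal/mol (the ethyl member) and -0.7 kcal/mol (the (methoxycarbonyl)methyl member): the difference goes from -4.3 kcal/mol to -3.9 kcal/mol, a change of 0.4 kcal/mol.

In this class, where 534 pairs of 643 reactions are counted, one reaction energy shifts by 1.7 kcal/mol and a pair's difference by 0.3 kcal/mol (median sizes); in eight pairs out of ten the difference changes by 0.6 kcal/mol at most; a lower member is named at M06-2X/def2-TZVP in 381 pairs; at ωB97M-V/def2-TZVP that member stays lower in 357, gives way in none, and the call is too close in 24; this pair was itself counted for the class.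

If a pair is a new one of this class, take the difference at ωB97M-V/def2-TZVP to be its value at M06-2X/def2-TZVP: within 0.6 kcal/mol of that value eight times out of ten; of the 381 ranked pairs the ranking survives in 357; for a single reaction energy the median shift is 1.7 kcal/mol: at least twice a difference's 0.3 kcal/mol; agreement between the two settings is counted; the accuracy of either level is a separate matter.

Held against that rule, this pair's difference changes by 0.4 kcal/mol, within the rule's 0.6 kcal/mol; the ranking is the same both times: the (methoxycarbonyl)methyl member lies lower at M06-2X/def2-TZVP and at ωB97M-V/def2-TZVP.

How often such an estimate holds was counted on some computed cases of the class; for further cases it may hold less often.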